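In `N#Cc1cccc(C[S:5][O:9][CH2:3][C:4]#[CH:2])c1>>N#Cc1cccc(C[S@@:5]([CH:2]=[C:4]=[CH2:3])=[O:9])c1` the bond to be made is C2-S5 and the bond to be broken is C3-O9. As drawn, from left to right, this step is a [2,3]-sigmatropic rearrangement of a propargylic sulfenate to an allenyl sulfoxide. The reactant, `[CH:2]#[C:4][CH2:3][O:9][S:5]Cc1cccc(C#N)c1`, holds a divalent sulfur, S5, with two single bonds: one to a benzylic methylene group and one to O9. O9 is joined by a single bond to C3, a methylene carbon, and C3 is joined by a single bond to C4. C4 and C2 form a terminal alkyne, with a triple bond between them, one hydrogen on C2 and none on C4. The benzylic methylene group stands on a benzene ring, and a cyano group stands meta to it on that ring. As drawn, the ring, the cyano group and the benzylic methylene group have no bond that changes. The chain from S5 through O9, C3 and C4 to C2 holds all the reacting atoms, so the new bond joins the two ends of that chain. At the saddle point the reacting atoms form a ring of five atoms. Three bonds besides the two already named change their order: C4-C3 rises to a double bond, O9-S5 rises to a double bond, and the C2-C4 triple bond becomes a double bond. New in the product, `[CH2:3]=[C:4]=[CH:2][S@@:5](=[O:9])Cc1cccc(C#N)c1`, are the allenyl group, attached to S5 through C2, and the sulfoxide oxygen O9 on S5. S5 is drawn there with a defined configuration. Geometries from B3LYP-D3(BJ)/def2-SVP; on them electronic energies in the gas phase, barriers from the reactant at its lowest located minimum. +2.6 kcal/mol: by so much this step's barrier moves from B3LYP-D3(BJ)/def2-SVP, 22.1 kcal/mol, to ωB97M-V/def2-TZVP, 24.7 kcal/mol. Over 66 steps of the class, computed alike, that change has a median of +1.5 kcal/mol; its middle eight tenths run from +0.2 kcal/mol to +2.8 kcal/mol: this step lies inside that span. For a next step of this class computed alike: add the class's median to the barrier at B3LYP-D3(BJ)/def2-SVP and allow for 1.3 kcal/mol: in eight of ten or more of these steps the sum lay that near the barrier at ωB97M-V/def2-TZVP. For this step too the sum came within the allowance: 23.6 kcal/mol, 1.1 kcal/mol from its barrier at ωB97M-V/def2-TZVP; with nothing added the two barriers lie 2.6 kcal/mol apart; this step is itself among the 66 steps counted.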